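The bonds to be made and broken are picked out by the labels of `c1cc([C@@H:5]2[CH:7]=[CH:9][CH2:3][CH:8]=[CH:2]2)ccn1>>c1cc(-[c:5]2[cH:7][cH:9][cH:3][cH:8][cH:2]2)ccn1.[H][H]`: H5-H3 forms, while H5-C5 and C3-H3 break. The step drawn here, read from left to right, is a loss of dihydrogen from a cyclohexa-1,4-diene to an arene. On the left stands a single molecule, in which a six-membered carbon ring is joined through one of its atoms to a pyridine ring, at the pyridine carbon opposite the nitrogen. In the carbon ring, C5 and C3 stand opposite each other, and each is linked to the other by a two-carbon bridge: C7 and C9 on one side, C2 and C8 on the other. C5 carries the pyridine ring and one hydrogen, H5. C3 is a methylene carbon, carrying H3 and a second hydrogen. The drawing has double bonds at C7-C9 and C8-C2. On the right stand two molecules: dihydrogen, made up of H5 and H3, and phenylpyridine, whose benzene ring is the former carbon ring. In that benzene ring, C5 bears the pyridine ring and no hydrogen, while C3 bears one hydrogen. C5-C7, C5-C2, C9-C3 and C3-C8, single as drawn on the left, gain double-bond character. Electronic energies in the gas phase are used throughout; the geometries come from B3LYP-D3(BJ)/def2-SVP and stay the same at both levels; a reaction energy is the difference between the separate, relaxed molecules of the two sides. At B3LYP-D3(BJ)/def2-SVP this step's reaction energy is -5.2 kcal/mol; at ωB97M-V/def2-TZVP it is -1.7 kcal/mol; that is a shift of +3.5 kcal/mol. Over 117 counted steps of this class, the median shift is +2.7 kcal/mol, with eight of ten between +2.3 kcal/mol and +3.5 kcal/mol; this step, one of those counted, lies at the upper end of that span. On a further step of the class, add 2.7 kcal/mol to its reaction energy at B3LYP-D3(BJ)/def2-SVP to estimate the one at ωB97M-V/def2-TZVP, give or take 0.8 kcal/mol, as far as that span reaches from the median; such a margin covers the move from one level to the other and says nothing of the error left at the second. For this step the rule yields -5.2 kcal/mol plus 2.7 kcal/mol, that is -2.5 kcal/mol; the value computed at ωB97M-V/def2-TZVP is -1.7 kcal/mol; the difference, 0.8 kcal/mol, is inside the margin.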